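`CC[C:3]#[N+:9][CH2-:6].FC(F)(F)C(F)(F)[CH:8]=[CH2:7]`

Question: in this series of ring closures, how high is the barrier of each member, and which other computed quantity changes along with it?

The one position that varies is the group on C8, and six groups are tried there: pentafluoroethyl, methylseleno, cyclopropyl, methylcarbamoyl, allyl and acetoxy. Everything else stays fixed. Each alkene meets the same molecule, `[CH2-:6][N+:9]#[C:3]CC`. Its nitrogen N9 stands between C3, which bears the ethyl group, and the methylene carbon C6, and the drawing puts a positive charge on N9 and a negative one on C6. In the alkene, C7 is the end that carries no group and C8 is the end that carries the varied one. The pentafluoroethyl member, drawn with its labels, is `CC[C:3]#[N+:9][CH2-:6].FC(F)(F)C(F)(F)[CH:8]=[CH2:7]>>CC[C:3]1=[N:9][CH2:6][C@H:8](C(F)(F)C(F)(F)F)[CH2:7]1`. The same labels serve all six members.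

In each member two bonds form, C3-C7 and C6-C8, while C3-N9 drops from a triple to a double bond and C7-C8 drops to a single bond. The product of every member is a five-membered ring with one nitrogen in it, and as drawn it bears no formal charge. The varied group stands directly on C8, an atom that takes up one of the new bonds, and C7, an atom of the other new bond, is its neighbour.

As drawn, the six fall into groups by the atom bonded to C8. Selenium stands there in the methylseleno member, `[CH2:7]=[CH:8][Se]C`, and oxygen in the acetoxy member, `[CH2:7]=[CH:8]OC(C)=O`. The other four place a carbon there, and these carbons differ: one bearing two fluorines in the pentafluoroethyl member, a carbonyl carbon in the methylcarbamoyl member, `[CH2:7]=[CH:8]C(=O)NC`, a carbon of a three-membered ring in the cyclopropyl member, `[CH2:7]=[CH:8]C1CC1`, and a methylene carbon in the allyl member, `C=CC[CH:8]=[CH2:7]`, whose group ends in a second carbon-carbon double bond. A carbonyl group occurs twice: bonded directly to C8 in the methylcarbamoyl member, and one oxygen away from C8 in the acetoxy member.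

Barriers come first. The level is ωB97M-V/def2-TZVP//B3LYP-D3(BJ)/def2-SVP in the gas phase, the energies are given in electronic energy and a barrier is counted from the separated molecules, unless something else is named. In the calculation, the lowest barriers in electronic energy above the separated molecules at ωB97M-V/def2-TZVP//B3LYP-D3(BJ)/def2-SVP in the gas phase in the series are about the same: -0.7 kcal/mol for the pentafluoroethyl member and -0.5 kcal/mol for the methylcarbamoyl member. The methylseleno and cyclopropyl members stand side by side here: the barrier in electronic energy above the separated molecules at ωB97M-V/def2-TZVP//B3LYP-D3(BJ)/def2-SVP in the gas phase for the cyclopropyl member, 7.4 kcal/mol, is higher than that for the methylseleno member, 4.6 kcal/mol. The allyl and acetoxy members make up the remaining pair: the barrier in electronic energy above the separated molecules at ωB97M-V/def2-TZVP//B3LYP-D3(BJ)/def2-SVP in the gas phase for the allyl member, 6.6 kcal/mol, and that for the acetoxy member, 5.9 kcal/mol, are about the same. The calculation spans a range of 8.1 kcal/mol between the lowest and the highest value of the barrier in electronic energy above the separated molecules at ωB97M-V/def2-TZVP//B3LYP-D3(BJ)/def2-SVP in the gas phase in the series.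

Now the reaction energies, group by group. Closing the ring with the fluorinated group gives a reaction energy for the pentafluoroethyl member of -81.8 kcal/mol in electronic energy between the separate, relaxed molecules of the two sides at ωB97M-V/def2-TZVP//B3LYP-D3(BJ)/def2-SVP in the gas phase. The carbonyl group on C8 comes with a reaction energy for the methylcarbamoyl member of -78.6 kcal/mol in electronic energy between the separate, relaxed molecules of the two sides at ωB97M-V/def2-TZVP//B3LYP-D3(BJ)/def2-SVP in the gas phase. The three-membered ring on C8 goes with a reaction energy for the cyclopropyl member of -77.7 kcal/mol in electronic energy between the separate, relaxed molecules of the two sides at ωB97M-V/def2-TZVP//B3LYP-D3(BJ)/def2-SVP in the gas phase. The allyl group brings a reaction energy for the allyl member of -79.3 kcal/mol in electronic energy between the separate, relaxed molecules of the two sides at ωB97M-V/def2-TZVP//B3LYP-D3(BJ)/def2-SVP in the gas phase. Selenium on C8 gives a reaction energy for the methylseleno member of -78.7 kcal/mol in electronic energy between the separate, relaxed molecules of the two sides at ωB97M-V/def2-TZVP//B3LYP-D3(BJ)/def2-SVP in the gas phase. Oxygen on C8 gives a reaction energy for the acetoxy member of -80.3 kcal/mol in electronic energy between the separate, relaxed molecules of the two sides at ωB97M-V/def2-TZVP//B3LYP-D3(BJ)/def2-SVP in the gas phase. Across the series the barrier in electronic energy above the separated molecules at ωB97M-V/def2-TZVP//B3LYP-D3(BJ)/def2-SVP in the gas phase shows no usable straight-line relation with the reaction energy in electronic energy between the separate, relaxed molecules of the two sides at ωB97M-V/def2-TZVP//B3LYP-D3(BJ)/def2-SVP in the gas phase.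

Then the transition states themselves. The bond orders are of Wiberg's kind, in the IAO basis, at B3LYP-D3(BJ)/def2-SVP. Where on the path do they stand? The transition state is early in all six members. How do the two new bonds compare within one member? C3-C7 and C6-C8 are about equally far along at the transition state of the methylseleno member, and C3-C7 and C6-C8 are about equally far along at the transition state of the acetoxy member. At the transition state of the cyclopropyl member, C3-C7 and C6-C8 are about equally far along, and at the transition state of the allyl member, C3-C7 and C6-C8 are about equally far along. Two members remain, and their percentages are given bond by bond. C3-C7 stands at 24% of its change in bond order at the transition state of the methylcarbamoyl member, and C6-C8 stands at 15% of its change in bond order. C3-C7 stands at 20% of its change in bond order at the transition state of the pentafluoroethyl member, and C6-C8 stands at 15% of its change in bond order.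

One distance remains to be read. The new bond at the carbon that carries the group is C6-C8. The calculation places the members in rising order of the length of C6-C8 at the transition state: the acetoxy member, 2.50 Å, and the allyl member, 2.52 Å, and the cyclopropyl member, 2.53 Å, about the same; the methylseleno member, 2.62 Å; the pentafluoroethyl member, 2.66 Å; the methylcarbamoyl member, 2.76 Å. Does this distance go along with the barrier?

Among the six members, in every pair that differs in both, the lower barrier in electronic energy above the separated molecules at ωB97M-V/def2-TZVP//B3LYP-D3(BJ)/def2-SVP in the gas phase goes with the longer C6-C8 distance at the transition state; in one further pair the barrier differs though that distance does not.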